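`C1C[N+:3]([O-:4])=[CH:1]C1.C[C:9](CO)=[CH2:8]>>C[C@@:9]1(CO)[C@@H:1]2CCC[N:3]2[O:4][CH2:8]1`

`C1C[N+:3]([O-:4])=[CH:1]C1.C[C:9](C(F)(F)F)=[CH2:8]>>C[C@:9]1(C(F)(F)F)[C@H:1]2CCC[N:3]2[O:4][CH2:8]1`

The two reactions drawn here belong to one class: read from left to right, each is a 1,3-dipolar cycloaddition of a nitrone to an alkene.

The hydroxymethyl member and the trifluoromethyl member share one nitrone, a five-membered ring of N3, C1 and three methylene carbons. C1 is doubly bonded to N3, which carries a positive formal charge and bears O4, the atom with the negative formal charge. In both members the alkene has a methylene end, C8, doubly bonded to C9, and C9 bears a methyl group. Two bonds form: C1-C9 and O4-C8. C1-N3 drops to a single bond, and C9-C8 drops to a single bond. The one group that is changed is the remaining substituent on C9: a hydroxymethyl group in the hydroxymethyl member, a trifluoromethyl group in the trifluoromethyl member. This group stands directly on C9, an atom that gains a bond. Each product is a neutral bicycle, in which a new five-membered ring of C1, N3, O4, C8 and C9 shares the C1-N3 bond with the ring of the nitrone. In each product, C9 is bonded to four carbons: C1, C8, the methyl carbon and the carbon of the changed group. C1 and C9 are drawn as stereocentres.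

Two barriers that lie 1.0 kcal/mol or less apart count as too close to call; each structure is the one optimised in the gas phase, with the solvent model added by a single-point calculation; a barrier means, for both members, the height above the separated molecules; electronic energy and the level B3LYP-D3(BJ)/def2-SVP apply to every barrier here.

In the gas phase, the hydroxymethyl member has a barrier of 9.6 kcal/mol and the trifluoromethyl member one of 5.2 kcal/mol; the trifluoromethyl member's is the lower by 4.4 kcal/mol.

In a conductor-like polarizable continuum model of acetonitrile one finds a barrier of 14.3 kcal/mol for the hydroxymethyl member and of 9.3 kcal/mol for the trifluoromethyl member: the two lie 5.0 kcal/mol apart, and the trifluoromethyl member has the lower barrier.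

The hydroxymethyl member's barrier moves by +4.7 kcal/mol from the gas phase to the conductor-like model of acetonitrile, the trifluoromethyl member's by +4.1 kcal/mol; the trifluoromethyl member's barrier less the hydroxymethyl member's makes a gap of -4.4 kcal/mol before the change and of -5.0 kcal/mol after, a move of 0.6 kcal/mol.

Among 211 counted pairs that 286 reactions of the class form, the median size of a barrier's move is 3.0 kcal/mol, that of a gap's move 0.5 kcal/mol; 1.0 kcal/mol or less is the move of eight gaps in ten; among the 136 pairs with a called gap in the gas phase the order is the same in the conductor-like model of acetonitrile for 115, the other way round for 2 and too close to call for 19; this pair is one of those counted.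

Where a further pair of the class comes in, the gap in the gas phase stands for the gap in the conductor-like model of acetonitrile, give or take 1.0 kcal/mol in eight cases of ten; the barriers themselves move at least twice as far: 3.0 kcal/mol in the median against 0.5 kcal/mol; these numbers are on the change of medium alone, not on how true the continuum model is.

With 0.6 kcal/mol, the move of this pair's gap lies within the allowance of 1.0 kcal/mol; the trifluoromethyl member has the lower barrier in the gas phase and in the conductor-like model of acetonitrile alike: the order holds.

How often such an estimate holds was counted on some computed cases of the class; for further cases it may hold less often.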